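`C/[C:6](N)=[N:7]/[C:4](C)=[CH:3]\C`

Which of the bonds C6-C3, C4-C3, C4-N7 and C6-N7 have to be made and broken in `C/[C:6](N)=[N:7]/[C:4](C)=[CH:3]\C>>C[C:6]1(N)[N:7]=[C:4](C)[CH:3]1C`?

What changes in this step is this: a carbon-carbon bond forms, a carbon-nitrogen single bond becomes a double bond, a carbon-carbon double bond becomes a single bond and a carbon-nitrogen double bond becomes a single bond; the class of this step holds steps that start from one molecule, taken from a public data set and computed anew, that share one pattern of such changes with it.

Membership goes by the changing bonds and by which of them share an atom, not by what else the molecule bears; the largest member has 10 non-hydrogen atoms.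

What is the reactant? It is one open chain, in which C3, C4, N7 and C6 stand in a row. C3 carries a hydrogen and a methyl group and is double-bonded to C4. C4 carries a methyl group and is single-bonded to N7. N7 carries no hydrogen and is double-bonded to C6, which carries a methyl group and an amino group.

Which atoms join, and what happens to the bonds between them? The two ends of the row, C3 and C6, join: the C6-C3 bond forms. C4-C3 drops to a single bond, C4-N7 rises to a double bond, and C6-N7 drops to a single bond. At the saddle point the reacting atoms form a ring of four atoms.

What is new in the product? It is a four-membered ring, closed by C6-C3. C6 now bears its methyl and amino groups beside N7 and C3, and C3 bears its hydrogen and methyl group beside C4 and C6.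

Electronic energies in the gas phase, barriers from the minimum at the reactant end of the path; both levels on geometries from B3LYP-D3(BJ)/def2-SVP.

This step's barrier is 55.4 kcal/mol at B3LYP/def2-SVP and 54.7 kcal/mol at B3LYP-D3(BJ)/def2-SVP: it moves by -0.7 kcal/mol.

The 289 steps of its class computed alike show -0.3 kcal/mol in the median for that change, eight of ten between -0.8 kcal/mol and +0.1 kcal/mol: this step lies inside that span.

In the median the class hardly moves, by -0.3 kcal/mol: what matters is the allowance; for a next step of this class computed alike, add the class's median to its barrier at B3LYP/def2-SVP and allow 0.5 kcal/mol either way for the barrier at B3LYP-D3(BJ)/def2-SVP: in the class itself that held for eight of ten or more of the steps.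

Taken as it is, this step's barrier at B3LYP/def2-SVP misses the one at B3LYP-D3(BJ)/def2-SVP by 0.7 kcal/mol; the sum with the median, 55.1 kcal/mol, is 0.4 kcal/mol off, within the allowance.

This step is one of the 289 steps counted.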